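Look at the two drawings with me. The diazo compound is the same in both members, `CC[C:6](C)=[N+:1]=[N-:8]`: C6 carries an ethyl and a methyl group, N1 is the central nitrogen and N8 the terminal one. The alkyne is `[CH:4]#[C:5]C` in one member and `[CH:4]#[C:5]SC` in the other. Its C4 carries hydrogen, and C5 bears the methyl group in one member and the methylthio group in the other.

Which bonds must form? Two of them, C6-C4 and N8-C5, as you can see in `CC[C:6](C)=[N+:1]=[N-:8].C[C:5]#[CH:4]>>CC[C@@:6]1(C)[N:1]=[N:8][C:5](C)=[CH:4]1`. C6, N1, N8, C5 and C4 end up as a ring of five atoms, in `CC[C@:6]1(C)[CH:4]=[C:5](C)[N:8]=[N:1]1` and `CC[C@@:6]1(C)[CH:4]=[C:5](SC)[N:8]=[N:1]1`. C6-N1 drops to a single bond, and the triple bond between C4 and C5 becomes a double bond in the ring.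

What has been changed, then? One group, and it stands directly on C5, an atom that gains a bond. That leaves you with some open questions. What happens to the barrier? What happens to the charge on C5? How evenly do the bonds change?

Start with the energies: what follows is electronic energy at ωB97M-V/def2-TZVP on geometries from B3LYP-D3(BJ)/def2-SVP in the gas phase wherever nothing else is named, with each barrier counted from the separated molecules. In the calculation, going from the methyl member to the methylthio member lowers the barrier in electronic energy above the separated molecules at ωB97M-V/def2-TZVP//B3LYP-D3(BJ)/def2-SVP in the gas phase by 4.5 kcal/mol, from 13.4 kcal/mol to 8.9 kcal/mol.

Now open the transition states of both members. Here, the charges are IAO charges and the bond orders are of Wiberg's kind, in the IAO basis, at B3LYP-D3(BJ)/def2-SVP. Where on the path do they stand? The transition state is early in both members. And what of the progress of the forming bonds, and of the atoms at the other end of the new ring, C6 and C4? The two members are about the same in the mean share of their change in bond order that the two forming bonds have made, the charge on C6 and the charge on C4, all at the transition state.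

The group sits on C5, so turn to that atom. What charge does it carry at the saddle point? The charge on C5 at the transition state of the methylthio member, -0.25 e, is more negative than that at the transition state of the methyl member, -0.05 e. And the atom that C5 is bonding to? The calculation has N8 with a charge of -0.13 e at the transition state of the methyl member, beside N8 with a charge of -0.11 e at the transition state of the methylthio member.

How evenly do the bonds change in each member? The synchronicity at the transition state of the methylthio member, 0.74, is smaller than that at the transition state of the methyl member, 0.84.

Where does the step end, once the ring is closed? The reaction energy in electronic energy between the separate, relaxed molecules of the two sides at ωB97M-V/def2-TZVP//B3LYP-D3(BJ)/def2-SVP in the gas phase for the methyl member, -60.0 kcal/mol, and that for the methylthio member, -60.4 kcal/mol, are about the same.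

And the functional behind the geometries, what does it give for the two barriers? The barrier in electronic energy above the separated molecules at B3LYP-D3(BJ)/def2-SVP in the gas phase for the methylthio member, 5.8 kcal/mol, is lower than that for the methyl member, 10.3 kcal/mol.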